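`C[C:9](C[CH:6]=[C:1](N)N)=[O:7]`

A ring of four atoms, C1, C6, C9 and O7, carries the bond changes at the saddle point of this step: `C[C:9](C[CH:6]=[C:1](N)N)=[O:7]>>C[C:9]12C[CH:6]1[C:1](N)(N)[O:7]2`.

A class here gathers steps in which the same bonds change; in this step a carbon-carbon bond forms, a carbon-oxygen bond forms, a carbon-carbon double bond becomes a single bond and a carbon-oxygen double bond becomes a single bond; its fellow members are steps that start from one molecule, from a public data set, recomputed here.

Of a structure only the changing bonds, and which of them have an atom in common, decide on membership; 9 non-hydrogen atoms is the largest member's size.

The reactant is an open-chain ketone that also holds a carbon-carbon double bond. C9 is the carbonyl carbon: it bears a methyl group and a methylene group, and O7 is joined to it by a double bond. The methylene group links C9 to C6, a carbon with one hydrogen, and C6 is joined by a double bond to C1. C1 bears two amino groups and no hydrogen. Two bonds form in this step. C9-C6 forms between the carbonyl carbon and the hydrogen-bearing alkene carbon, and C1-O7 forms between the carbon with the amino groups and the carbonyl oxygen. C1-C6 drops to a single bond, and C9-O7 drops to a single bond. The product is a compact bicycle with two new rings that share the new C9-C6 bond: a three-membered ring closed through the methylene carbon and a four-membered ring that contains O7. C1 now bears O7 beside its two amino groups, and C9 bears O7 beside its methyl group.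

Both barriers count from the minimum at the reactant end of the path, at B3LYP-D3(BJ)/def2-SVP in the gas phase, with geometries and harmonic frequencies of that level; in this class one molecule passes through the saddle point.

A barrier with zero-point energy is the electronic barrier plus the change in the energy that vibrations retain at absolute zero.

A correction of -1.2 kcal/mol leads from this step's barrier of 48.9 kcal/mol in electronic energy to 47.7 kcal/mol with zero-point energy.

107 of this class's steps give a median correction of -1.6 kcal/mol; their middle four fifths span -2.5 kcal/mol to -1.0 kcal/mol; the step told here lies inside that range.

For a further step of the class: its electronic barrier less 1.6 kcal/mol, margin 0.9 kcal/mol: enough in at least four of five counted steps.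

What the median correction gives here, 47.3 kcal/mol, misses the computed 47.7 kcal/mol by 0.4 kcal/mol: inside the margin.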